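`C[C-:1]([N+:4](c1ccoc1)=[CH2:10])[CH:6]=[C:7](C)[CH3:3]>>C/[C:1]([N:4](c1ccoc1)[CH3:10])=[CH:6]/[C:7](C)=[CH2:3]`

`C[C-:1]([N+:4](c1cccnc1)=[CH2:10])[CH:6]=[C:7](C)[CH3:3]>>C/[C:1]([N:4](c1cccnc1)[CH3:10])=[CH:6]/[C:7](C)=[CH2:3]`

Taken from left to right as drawn, each of the two reactions is a [1,6] shift of hydrogen from a methyl group, cis to the dipole on the far carbon of the vinyl group, to the methylene end of a vinyl azomethine ylide, giving an N-methyl-1-aminodiene.

The 3-furyl member and the 3-pyridyl member differ in one group, the ring on N4: five ring atoms with one oxygen in the 3-furyl member, six ring atoms with one nitrogen in the 3-pyridyl member. On the left-hand side of each reaction stands the vinyl azomethine ylide. N4 carries a formal plus charge and a double bond to the methylene carbon C10. C1 carries a formal minus charge and a methyl group, and is joined to N4 and C6. C6 is double-bonded to C7, and C7 carries two methyl groups, one of them C3, which holds H3. On the right-hand side stands the product, with no formal charges. In both reactions the new bond is H3-C10, and H3-C3 breaks. C3-C7 rises to a double bond, C6-C1 rises to a double bond, C7-C6 drops to a single bond and N4-C10 drops to a single bond. On each side the changed ring sits directly on N4, an atom whose bond to C10 changes. The ring carbon joined to N4 stands two bonds from C10 and two bonds from C1.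

Neither the kind of energy nor the medium changes: each number is an electronic reaction energy in the gas phase; lower means more negative or less positive, and a lower member is named only where the two differ by more than 1.0 kcal/mol; a reaction energy is, for both members, the difference between the reactant and the product, each at its lowest located minimum, left-hand side subtracted from right-hand side; at neither level is a structure relaxed again: reactants and products stand as optimised at B3LYP-D3(BJ)/def2-SVP.

Taken at M06-2X/def2-TZVP, the reaction energy is -28.0 kcal/mol in the 3-furyl member's case and -29.6 kcal/mol in the 3-pyridyl member's: a difference of 1.6 kcal/mol, and the 3-pyridyl member lies lower.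

For the reaction energy at ωB97M-V/def2-TZVP the calculation returns -30.1 kcal/mol for the 3-furyl member and -30.9 kcal/mol for the 3-pyridyl member; the two differ by 0.8 kcal/mol: too close to call.

The 3-pyridyl member's reaction energy less the 3-furyl member's equals the energy of an exchange on paper, in which the 3-pyridyl member's reaction runs forwards and the 3-furyl member's backwards.

Between M06-2X/def2-TZVP and ωB97M-V/def2-TZVP the shifts in reaction energy are -2.1 kcal/mol for the 3-furyl member, -1.3 kcal/mol for the 3-pyridyl member; the difference was -1.6 kcal/mol and becomes -0.8 kcal/mol: a change of 0.8 kcal/mol.

From 63 reactions of this class 58 pairs were formed and counted: 0.5 kcal/mol is the median size of a difference's change, 1.4 kcal/mol that of a reaction energy's shift; in eight pairs out of ten the change is 1.1 kcal/mol or less; for the 51 pairs that can be ranked at M06-2X/def2-TZVP, the ranking at ωB97M-V/def2-TZVP is the same in 49, reversed in none and too close to call in 2; the pairs counted for the class include this pair.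

If a further pair from the class is to be judged, take the difference at ωB97M-V/def2-TZVP to be its value at M06-2X/def2-TZVP: within 1.1 kcal/mol of that value eight times out of ten; the lower member stays the lower in 49 of 51 pairs that can be ranked; single reaction energies are shifted at least twice as much, 1.4 kcal/mol against 0.5 kcal/mol in the median; agreement between the two settings is counted; the accuracy of either level is a separate matter.

For this pair the rule is off by 0.8 kcal/mol, a miss within the 1.1 kcal/mol that covers eight pairs in ten; at M06-2X/def2-TZVP the lower reaction energy belongs to the 3-pyridyl member; at ωB97M-V/def2-TZVP the call is too close.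

How often such an estimate holds was counted on some computed cases of the class; for further cases it may hold less often.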